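Student: In this rearrangement two hydrogens change places, so what happens to each of them on the way from one end of the path to the other?

Tutor: Begin at the reactant end, where every bond still stands as drawn. The reactant is `[H]/[N:7]=[N:5]/[CH:6](C(O)(O)O)[OH:1]`. C6 carries four things: the hydrogen H6, the hydroxyl oxygen O1 with its hydrogen H1, the carbon with three hydroxyl groups, and the nitrogen N5. N5 is doubly bonded to N7, and N7 carries one hydrogen of its own. The product is `OC(O)(O)[C:6]([NH:5][NH2:7])=[O:1]`. Compare the two drawings atom by atom. H1 has left O1 and now sits on N7. H6 has left C6 and now sits on N5. So O1-H1 breaks and N7-H1 forms, C6-H6 breaks and N5-H6 forms. Alongside that, C6-O1 rises to a double bond and N5-N7 drops to a single bond. The carbon with the three hydroxyl groups stays as it is.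

The reacting atoms close a ring of six at the transition state, so both transfers belong to one step. That leaves open questions. Do the two hydrogens move in one go or one after the other? Where on the path does the transition state lie? How high is it?

Two conventions are needed for the walk. For the bonds, by bond order is meant the Wiberg bond order in the IAO basis, by charge the IAO charge. For the energies, unless something else is named, an energy here is an electronic energy at B3LYP-D3(BJ)/def2-SVP in the gas phase, and a barrier is counted from the minimum at the reactant end of the path.

Now look at a point where the pair of bonds to H1 is worth comparing with the pair of bonds to H6. The calculation gives a hydrogen caught between O1 and N7: 24% into the stretch of the path in which the bonds change, the electronic energy at B3LYP-D3(BJ)/def2-SVP in the gas phase stands at 23.8 kcal/mol above the minimum at the reactant end of the path; N5-H6 is 1.95 Å long (bond order 0.04), N7-H1 is 1.18 Å long (0.57), C6-H6 is 1.12 Å long (0.83), O1-H1 is 1.39 Å long (0.31).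

Read the four bonds there in pairs, the two that hold H1 and the two that hold H6, and note where each hydrogen stands. As for the sequence, the calculation finds that along the path C6-H6 lags behind O1-H1. On the nitrogen side, along the path N7-H1 changes before N5-H6. For the two bonds to H6, along the path C6-H6 and N5-H6 change together.

Where is the top? According to the calculation, the transition state lies at 75% of the stretch of the path in which the bonds change. The climb to it comes out of the calculation as a 31.8 kcal/mol barrier in electronic energy above the minimum at the reactant end of the path at B3LYP-D3(BJ)/def2-SVP in the gas phase. On the same geometries the calculation gives a 36.2 kcal/mol barrier in electronic energy above the minimum at the reactant end of the path at ωB97M-V/def2-TZVP//B3LYP-D3(BJ)/def2-SVP in the gas phase.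

What remains is the product end. Look at H6 this time, and at its distances to C6 and to N5. The calculation places the atoms like this: 98% into the stretch of the path in which the bonds change, the electronic energy at B3LYP-D3(BJ)/def2-SVP in the gas phase stands at 7.1 kcal/mol above the minimum at the reactant end of the path; N5-H6 is 1.08 Å long (bond order 0.80), N7-H1 is 1.02 Å long (0.88), C6-H6 is 1.64 Å long (0.06), O1-H1 is 2.09 Å long (0.03).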